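The forecaster could see the two drawn structures, the list of bonds that change, and the method to be used. It could see no energy, no length and no picture of the saddle point.

The reactant is `N/[N:5]=[CH:7]\[C-:2]=[NH2+:9]` and the product is `N[NH:5][C:7]#[C:2][NH2:9]`. Reading one against the other, a single hydrogen changes its partner. C7-H7 breaks and N5-H7 forms. N5 and C7 are bonded to each other, so the reacting atoms N5, H7 and C7 make a ring of three atoms at the transition state. The reactant is drawn with a negative formal charge on C2 and a positive one on N9, and the product is drawn with no formal charges. In the drawings C7-C2 rises to a triple bond, N5-C7 drops to a single bond and N9-C2 drops to a single bond.

The forecaster reasoned that a hydrogen shift between two neighbouring atoms would be costly, since the tight angle at the hydrogen should give poor overlap. It thought that the neutral product should be much the more stable side, and that this driving force should bring the barrier down. The forecaster pictured H7 going over as a proton, with N5 expected to be ready to take it up and C7 expected to let it go. On the geometry, the forecaster pictured H7 bridging the two atoms roughly evenly, with the old bond expected to be moderately stretched and the new one expected to be still long. The forecaster judged that the transition state would be central.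

Now the calculated geometry. The saddle point shows 1.33 Å for N5-H7 and 1.28 Å for C7-H7 at the transition state. A word on terms: by bond order is meant the Wiberg bond order in the IAO basis, by charge the IAO charge, at B3LYP-D3(BJ)/def2-SVP on the data set's geometries. The two bonds to the hydrogen carry an N5-H7 bond order of 0.40 at the transition state and a C7-H7 bond order of 0.43. On how far each has come: N5-H7 has made 44% of its change in bond order, and C7-H7 has made 54% of its change in bond order. Put as one figure, on average the two forming and breaking bonds stand at 49% of their change in bond order. The skeleton at the same point has a C7-C2 bond order of 1.88, an N5-C7 bond order of 1.30 and an N9-C2 bond order of 1.40. The calculation also gives a charge of 0.26 e on H7, beside a charge of -0.19 e on N5 and a charge of -0.16 e on C7.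

For the energies a convention is needed: what follows is electronic energy at B3LYP-D3/TZVP in the gas phase wherever nothing else is named, with each barrier counted from the reactant as the data set optimised it on its own. The energies are the RGD1 data set's own, at B3LYP-D3/TZVP; the set assigned the saddle point to this reaction with a trained classifier and reports no path followed from it at a DFT level; bond orders and charges are ours, at B3LYP-D3(BJ)/def2-SVP on the data set's geometries. The calculation gives a barrier of 62.7 kcal/mol in electronic energy at B3LYP-D3/TZVP in the gas phase (above the reactant as the data set optimised it on its own). Between the two sides it gives a reaction energy of 7.5 kcal/mol in electronic energy at B3LYP-D3/TZVP in the gas phase (between the molecules of the two sides, each as the data set optimised it on its own). For the way back it gives a 55.3 kcal/mol reverse barrier in electronic energy at B3LYP-D3/TZVP in the gas phase (above the product as the data set optimised it on its own). At this level the product lies above the reactant, so the guess that the product would be much the more stable side does not hold.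

That leaves the guesses, item by item. On the new bond to nitrogen: the blind forecast of 1.38 Å for N5-H7 at the transition state came out 0.05 Å too long, which counts as a hit. On the old bond to carbon: the forecast of 1.28 Å for C7-H7 came out exactly right, which counts as a hit. On the position of the saddle point: the blind forecast that the transition state would be central holds: the saddle point is central. On the height of the climb: the blind forecast of 33.0 kcal/mol for the barrier in electronic energy at B3LYP-D3/TZVP in the gas phase (above the reactant as the data set optimised it on its own) came out 29.7 kcal/mol too low.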